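What happens to the bonds in the step `CC(=O)N(C)[C:9]1=[CH:3][CH:5]=[CH:4][C@@:1]1(C)[CH:6]=O>>CC(=O)N(C)[C:9]1=[C:1](C)[C@H:4]([CH:6]=O)[CH:5]=[CH:3]1`, and how high is its barrier?

The molecule holds a five-membered carbon ring. C1 carries a methyl group and the formyl group, whose carbon is C6. The ring neighbours of C1 are C4, which bears a hydrogen, and C9, which bears the amide nitrogen with its methyl and acetyl groups. The bonds C4-C5 and C3-C9 are drawn double. As drawn, C6-C1 breaks and C6-C4 forms, so the formyl group ends on C4 and the methyl group stays on C1. C1-C9 and C5-C3 each rise to a double bond, while C4-C5 and C3-C9 each drop to a single bond. As drawn, from left to right, this step is a [1,5]-sigmatropic shift of an acyl group around a cyclopentadiene ring.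

From these structures the forecaster reasoned that the carbonyl group at C6 could overlap with C1 and C4 at once. It expected this bridged arrangement to make the shift easier than that of a migrating alkyl group. It expected the amide nitrogen on C9 to feed electron density toward C6, which should ease the shift further. From this it guessed a figure for the barrier. The forecaster pictured C6 sitting over C1 and C4 at the saddle point. It reasoned that C6-C1 would have to stretch before the new contact reached bonding distance, so it expected C6-C1 to change before C6-C4. The forecaster judged reactant and product alike in stability, so it expected a central transition state. It expected one stage through a single transition state.

Turning to the calculation, the level is B3LYP-D3(BJ)/def2-SVP in the gas phase and the energies are given in electronic energy, unless something else is named; a barrier is counted from the minimum at the reactant end of the path. Charges are IAO charges and bond orders are Wiberg bond orders in the IAO basis.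

For C6 and its contacts with C4 and C1, the calculation finds that at 1% of the stretch of the path in which the bonds change the electronic energy at B3LYP-D3(BJ)/def2-SVP in the gas phase is 2.9 kcal/mol above the minimum at the reactant end of the path, with C6-C4 at 2.26 Å (bond order 0.09), C6-C1 at 1.57 Å (0.86).

Where does the transition state lie? The transition state lies at 44% of the stretch of the path in which the bonds change. The blind forecast that the transition state would be central holds: the two forming and breaking bonds have made 49% of their change in bond order at the transition state, on average: by that measure (under 40% early, over 60% late) it is central; where it lies on the way, in per cent of the stretch, is another measure. For the bonds C6-C4 and C6-C1 at the saddle point, the optimised structure shows that at 44% of the stretch of the path in which the bonds change the electronic energy at B3LYP-D3(BJ)/def2-SVP in the gas phase is 13.7 kcal/mol above the minimum at the reactant end of the path, with C6-C4 at 1.87 Å (bond order 0.44), C6-C1 at 1.87 Å (0.45).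

How high is the barrier? The calculation puts the climb at a barrier of 14.2 kcal/mol in electronic energy above the minimum at the reactant end of the path at ωB97M-V/def2-TZVP//B3LYP-D3(BJ)/def2-SVP in the gas phase, and next to it stands a barrier of 13.7 kcal/mol in electronic energy above the minimum at the reactant end of the path at B3LYP-D3(BJ)/def2-SVP in the gas phase. The blind forecast of 24.0 kcal/mol for the barrier in electronic energy above the minimum at the reactant end of the path at B3LYP-D3(BJ)/def2-SVP in the gas phase lies 10.3 kcal/mol over the calculated value.

Do C6-C4 and C6-C1 change together or one after the other? C6-C4 is half changed at 46% of the stretch of the path in which the bonds change, and C6-C1 is half changed at 43% of that stretch. The blind forecast that C6-C1 would change before C6-C4 along the path stays open: the calculation does not settle it. As for the form of the path, the forecast that the path would run in one stage holds: along the path the bonds change in one stage.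

Finally, at 44% of the stretch of the path in which the bonds change the path is not yet at its end: the energy there lies 15.2 kcal/mol above the minimum at the product end of the path. Next comes a reaction energy in electronic energy between the minima at the two ends of the path at B3LYP-D3(BJ)/def2-SVP in the gas phase that comes to -1.5 kcal/mol.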